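`C[C@H:3]1[CH:9]=[CH:4][CH2:6][N:2]=[N:7]1>>C/[CH:3]=[CH:9]\[CH:4]=[CH2:6].[N:2]#[N:7]`

`Brc1ccc([C@H:3]2[CH:9]=[CH:4][CH2:6][N:2]=[N:7]2)cc1>>Brc1ccc(/[CH:3]=[CH:9]\[CH:4]=[CH2:6])cc1.[N:2]#[N:7]`

As drawn, from left to right, either reaction is a retro-Diels-Alder loss of dinitrogen from a 3,6-dihydropyridazine to a diene.

One group is swapped between the two drawings: the methyl member carries a methyl group on C3, and the 4-bromophenyl member carries a 4-bromophenyl group on that same carbon. The rest of the two starting materials is identical. Each is a six-membered ring holding two neighbouring nitrogens and one carbon-carbon double bond. Going round the ring, the atoms run C3, C9, C4, C6, N2, N7 and back to C3, with double bonds at C9-C4 and N2-N7. C6 is a plain methylene, and C3 bears one hydrogen and the varied group. In both members C3-N7 and C6-N2 break, and the drawing shows no new bond between separate atoms. N2-N7 rises to a triple bond, C3-C9 and C4-C6 each rise to a double bond, and C9-C4 drops to a single bond. The varied group stands directly on C3, one of the two carbons whose bond to nitrogen breaks. The bromine stands on the aryl ring, opposite the point of attachment. The products are dinitrogen and an open-chain diene, with C6 as its methylene end and the varied group on its other end, drawn cis to C4 across C3-C9.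

A gap is called only where it is larger than 1.0 kcal/mol; for either member a barrier is the height above the reactant at its lowest located minimum; the numbers compared are electronic energies in the gas phase; the geometries come from B3LYP-D3(BJ)/def2-SVP for both levels.

The methyl member comes to a barrier of 12.0 kcal/mol at B3LYP/def2-SVP, the 4-bromophenyl member to one of 9.0 kcal/mol; the 4-bromophenyl member's is the lower by 3.0 kcal/mol.

At B3LYP-D3(BJ)/def2-SVP one finds a barrier of 11.9 kcal/mol for the methyl member and of 8.5 kcal/mol for the 4-bromophenyl member: the two lie 3.4 kcal/mol apart, and the 4-bromophenyl member has the lower barrier.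

With the change of level the methyl member's barrier moves by -0.1 kcal/mol and the 4-bromophenyl member's by -0.5 kcal/mol; the gap between the two, counted as the 4-bromophenyl member's barrier less the methyl member's, changes from -3.0 kcal/mol to -3.4 kcal/mol, by 0.4 kcal/mol.

Across 315 counted pairs of 253 reactions in this class, a gap moves by 0.3 kcal/mol in the median where a barrier moves by 0.4 kcal/mol (sizes alone), and by 0.8 kcal/mol or less in eight pairs of ten; among the 159 pairs with a called gap at B3LYP/def2-SVP the order is the same at B3LYP-D3(BJ)/def2-SVP for 128, the other way round for 1 and too close to call for 30; this pair is one of those counted.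

As for a further pair of this class, the gap at B3LYP-D3(BJ)/def2-SVP is estimated as the gap at B3LYP/def2-SVP, plus or minus 0.8 kcal/mol in eight cases of ten; a single barrier moves further, though by less than twice as much: 0.4 kcal/mol in the median against 0.3 kcal/mol; what is counted is what the change of level does to a pair's gap, not the error of either level.

This pair's own move of the gap, 0.4 kcal/mol, lies within the 0.8 kcal/mol that covers eight cases of ten; the pair's order holds: the 4-bromophenyl member has the lower barrier at B3LYP/def2-SVP and at B3LYP-D3(BJ)/def2-SVP.

How often such an estimate holds was counted on some computed cases of the class; for further cases it may hold less often.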